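I start with the two molecules as drawn. One is `Cl[C:8]#[N+:9][O-:3]`. C8 carries a chlorine and is triply bonded to N9. N9 bears the formal positive charge, O3 the formal negative one. Three atoms in a row, then: C8, N9, O3.

The other is `CC(=O)/[CH:5]=[CH:1]/C(F)(F)F`. Its double bond runs from C5 to C1. C5 sits next to the acetyl group. C1 carries the trifluoromethyl group. The two groups stand trans across the double bond.

Now the product, `CC(=O)[C@@H:5]1[C:8](Cl)=[N:9][O:3][C@H:1]1C(F)(F)F`. I read off what has to happen. C8-C5 forms. O3-C1 forms. C8-N9 drops to a double bond. C5-C1 drops to a single bond. The carbon with the chlorine ends up beside the carbon with the acetyl group, and the oxygen ends up on the carbon with the trifluoromethyl group. The product ring as drawn has five members.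

At the saddle point the reacting atoms C8, N9, O3, C1 and C5 form a ring of five atoms, and the carbonyl of the acetyl group is s-cis to the C5-C1 double bond. The saddle point and the minima on both sides were optimised at B3LYP-D3(BJ)/def2-SVP. The other levels are single points on those geometries.

What is open? How high is the barrier at the geometry's own level? What does each other level make of the same saddle point? By how much does each differ from the geometry's own level?

I need a convention before any energy: energies are given in electronic energy at B3LYP-D3(BJ)/def2-SVP in the gas phase, unless something else is named, and a barrier is counted from the separated molecules.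

The geometry's own level comes first. The calculation finds a barrier of 1.9 kcal/mol in electronic energy above the separated molecules at B3LYP-D3(BJ)/def2-SVP in the gas phase.

Next I take the single points, one level after another. The first has a barrier of 8.3 kcal/mol in electronic energy above the separated molecules at B3LYP/6-31G(d)//B3LYP-D3(BJ)/def2-SVP in the gas phase. Then comes a barrier of 10.4 kcal/mol in electronic energy above the separated molecules at M06-2X/def2-TZVP//B3LYP-D3(BJ)/def2-SVP in the gas phase. The third single point yields a barrier of 7.3 kcal/mol in electronic energy above the separated molecules at ωB97X-D/6-311+G(d,p)//B3LYP-D3(BJ)/def2-SVP in the gas phase.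

Now the reaction energies, in the same order. At the geometry's own level I get a -52.1 kcal/mol reaction energy in electronic energy between the separate, relaxed molecules of the two sides at B3LYP-D3(BJ)/def2-SVP in the gas phase. The next level has a -48.9 kcal/mol reaction energy in electronic energy between the separate, relaxed molecules of the two sides at B3LYP/6-31G(d)//B3LYP-D3(BJ)/def2-SVP in the gas phase. After it stands a -54.5 kcal/mol reaction energy in electronic energy between the separate, relaxed molecules of the two sides at M06-2X/def2-TZVP//B3LYP-D3(BJ)/def2-SVP in the gas phase. The remaining one is a -56.3 kcal/mol reaction energy in electronic energy between the separate, relaxed molecules of the two sides at ωB97X-D/6-311+G(d,p)//B3LYP-D3(BJ)/def2-SVP in the gas phase.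

The shifts remain, again level by level. Set against B3LYP-D3(BJ)/def2-SVP, B3LYP/6-31G(d)//B3LYP-D3(BJ)/def2-SVP raises the barrier, counted from the separated molecules, by 6.5 kcal/mol, both in electronic energy in the gas phase. Set against B3LYP-D3(BJ)/def2-SVP, M06-2X/def2-TZVP//B3LYP-D3(BJ)/def2-SVP raises the barrier, counted from the separated molecules, by 8.5 kcal/mol, both in electronic energy in the gas phase. Set against B3LYP-D3(BJ)/def2-SVP, ωB97X-D/6-311+G(d,p)//B3LYP-D3(BJ)/def2-SVP raises the barrier, counted from the separated molecules, by 5.5 kcal/mol, both in electronic energy in the gas phase.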